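`C=C[C:7]#[N+:5][O-:9].COC[C:6]#[CH:8]`

Two bonds have to be made, C7-C8 and O9-C6. Both link a chain of three atoms, C7, N5 and O9, to the two carbons of a triple bond, C6 and C8. The triple bonds C7-N5 and C8-C6 of the reactants are drawn as bonds of a ring in the product. The vinyl member serves as the drawn example: `C=C[C:7]#[N+:5][O-:9].COC[C:6]#[CH:8]>>C=C[c:7]1[n:5][o:9][c:6](COC)[cH:8]1`. The partner `[CH:8]#[C:6]COC` is common to all six members, and it carries a methoxymethyl group on C6 and a hydrogen on C8. In `C=C[C:7]#[N+:5][O-:9]`, N5 bears the positive formal charge and O9 the negative one, and C7 stands at the other end of the chain from O9. Each end of the chain meets one end of the triple bond: C7 pairs with C8, the carbon that bears hydrogen, and O9 pairs with C6, the carbon that bears the methoxymethyl group. The product `C=C[c:7]1[cH:8][c:6](COC)[o:9][n:5]1` has a ring of five atoms, with O9 between N5 and C6, and with C8 between C6 and C7. At the transition state as well, the reacting atoms form a ring of five atoms in every member.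

One position differs from member to member: the group on C7. That group sits directly on a reacting atom, the carbon that takes up the new bond to C8, and it stays on C7 from reactant to product. All six groups reach C7 through a carbon atom. Methyl in `C[C:7]#[N+:5][O-:9]` and ethyl in `CC[C:7]#[N+:5][O-:9]` are open saturated chains. Cyclopropyl in `[O-:9][N+:5]#[C:7]C1CC1` brings a saturated ring of three carbons. Vinyl places a carbon-carbon double bond directly on C7. In `[O-:9][N+:5]#[C:7]c1ccccc1F` a ring of six carbons stands on C7, with fluorine on the ring carbon next to the point of attachment. Fluorine appears again in `[O-:9][N+:5]#[C:7]C(F)(F)F`, where three fluorines sit on the carbon joined to C7. As drawn, then, the members fall into overlapping groups: saturated groups without fluorine (methyl, ethyl, cyclopropyl), groups with double bonds next to C7 (vinyl, 2-fluorophenyl), and groups with fluorine (2-fluorophenyl, trifluoromethyl).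

How high does the barrier lie in each member, and what else changes with the group on C7? Unless something else is named, an energy here is an electronic energy at ωB97M-V/def2-TZVP on geometries from B3LYP-D3(BJ)/def2-SVP in the gas phase and a barrier is counted from the separated molecules. Taking the members in pairs, the barrier in electronic energy above the separated molecules at ωB97M-V/def2-TZVP//B3LYP-D3(BJ)/def2-SVP in the gas phase for the vinyl member, 13.8 kcal/mol, and that for the ethyl member, 12.9 kcal/mol, are about the same. For a second pair, the barrier in electronic energy above the separated molecules at ωB97M-V/def2-TZVP//B3LYP-D3(BJ)/def2-SVP in the gas phase for the methyl member, 13.3 kcal/mol, and that for the 2-fluorophenyl member, 13.0 kcal/mol, are about the same. The remaining pair gives a further verdict: the barrier in electronic energy above the separated molecules at ωB97M-V/def2-TZVP//B3LYP-D3(BJ)/def2-SVP in the gas phase for the trifluoromethyl member, 11.1 kcal/mol, and that for the cyclopropyl member, 12.1 kcal/mol, are about the same. The six values cover a range of 2.7 kcal/mol between the lowest and the highest value of the barrier in electronic energy above the separated molecules at ωB97M-V/def2-TZVP//B3LYP-D3(BJ)/def2-SVP in the gas phase in the series.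

Which other quantity changes from member to member? The reaction energy comes next. Each product holds the ring drawn above, with its own group on C7. For the two open saturated chains, the calculation arrives at a reaction energy of -85.4 kcal/mol in electronic energy between the separate, relaxed molecules of the two sides at ωB97M-V/def2-TZVP//B3LYP-D3(BJ)/def2-SVP in the gas phase for the ethyl member and a reaction energy of -85.4 kcal/mol in electronic energy between the separate, relaxed molecules of the two sides at ωB97M-V/def2-TZVP//B3LYP-D3(BJ)/def2-SVP in the gas phase for the methyl member. Two further products stand at a reaction energy of -86.2 kcal/mol in electronic energy between the separate, relaxed molecules of the two sides at ωB97M-V/def2-TZVP//B3LYP-D3(BJ)/def2-SVP in the gas phase for the vinyl member and a reaction energy of -86.1 kcal/mol in electronic energy between the separate, relaxed molecules of the two sides at ωB97M-V/def2-TZVP//B3LYP-D3(BJ)/def2-SVP in the gas phase for the cyclopropyl member. The two groups with fluorine come with a reaction energy of -86.6 kcal/mol in electronic energy between the separate, relaxed molecules of the two sides at ωB97M-V/def2-TZVP//B3LYP-D3(BJ)/def2-SVP in the gas phase for the 2-fluorophenyl member and a reaction energy of -92.6 kcal/mol in electronic energy between the separate, relaxed molecules of the two sides at ωB97M-V/def2-TZVP//B3LYP-D3(BJ)/def2-SVP in the gas phase for the trifluoromethyl member.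

What of the saddle point itself? One distance to look at is the gap between O9 and C6, the two atoms on the side of the methoxymethyl group. The optimised structures have O9-C6 measuring 2.39 Å at the transition state of the methyl member, O9-C6 measuring 2.39 Å at the transition state of the ethyl member and O9-C6 measuring 2.38 Å at the transition state of the cyclopropyl member. The other three structures have O9-C6 measuring 2.41 Å at the transition state of the vinyl member, O9-C6 measuring 2.37 Å at the transition state of the 2-fluorophenyl member and O9-C6 measuring 2.50 Å at the transition state of the trifluoromethyl member.

Bond orders give a second measure of these structures, and by bond order is meant the Wiberg bond order in the IAO basis, at B3LYP-D3(BJ)/def2-SVP. How far have the two new bonds come at the saddle point? The transition state is early in all six members. The vinyl member serves again as the example for the two bonds taken one at a time: C7-C8 stands at 22% of its change in bond order at the transition state of the vinyl member, and O9-C6 stands at 15% of its change in bond order. One figure for each member then covers the pair. On average the two forming bonds stand at 17% of their change in bond order at the transition state of the trifluoromethyl member, and on average the two forming bonds stand at 19% of their change in bond order at the transition state of the 2-fluorophenyl member. For the three saturated groups without fluorine, on average the two forming bonds stand at 18% of their change in bond order at the transition state of the methyl member, on average the two forming bonds stand at 18% of their change in bond order at the transition state of the ethyl member, and on average the two forming bonds stand at 18% of their change in bond order at the transition state of the cyclopropyl member.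

How evenly do the two new bonds share the change? Synchronicity puts this on one scale for each member. The open saturated chains have a synchronicity of 0.83 at the transition state of the methyl member and a synchronicity of 0.83 at the transition state of the ethyl member. Two further structures have a synchronicity of 0.83 at the transition state of the cyclopropyl member and a synchronicity of 0.83 at the transition state of the 2-fluorophenyl member. The remaining two structures have a synchronicity of 0.80 at the transition state of the vinyl member and a synchronicity of 0.78 at the transition state of the trifluoromethyl member.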